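Two carbonyl groups flank one methylene group in the reactant of `C[C:9](=O)[CH2:6][CH:5]=[O:4]>>C[C:9](=O)[O:4][CH:5]=[CH2:6]`.

A class means here the same pattern of bonds that form, break or change their order, between the same elements; its members are steps of two public data sets, computed anew.

What does the reactant hold at its reacting atoms? The molecule `C[C:9](=O)[CH2:6][CH:5]=[O:4]` is a chain of four carbons with no formal charge. C9 is a ketone carbon: it bears a methyl group and a doubly bonded oxygen, and its remaining bond goes to C6. C6 is the methylene carbon, with two hydrogens, and it links C9 to C5. C5 is the aldehyde carbon, with one hydrogen and a double bond to O4. O4 is the aldehyde oxygen and has no other partner.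

Which bonds change? One bond breaks and one forms, and two more change their order. C9-C6 breaks. C9-O4 is the new bond. C5-O4 drops to a single bond, and C6-C5 rises to a double bond. The acetyl group, which is C9 with its methyl group and its own oxygen, thus passes from C6 to O4. No hydrogen changes its atom in this step.

What shape do the reacting atoms take on the way? At the saddle point C9, C6, C5 and O4 form a ring of four atoms.

What is new in the product? In `C[C:9](=O)[O:4][CH:5]=[CH2:6]`, O4 bridges C9 and C5 as the ester oxygen of an acetate, and C5 and C6 make up a vinyl group, with C6 as its methylene end. Neither the reactant nor the product holds a ring as drawn.

On geometries from B3LYP-D3(BJ)/def2-SVP throughout: electronic energies in the gas phase, with barriers from the minimum at the reactant end of the path.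

This step's barrier is 53.9 kcal/mol at B3LYP/def2-SVP and 53.5 kcal/mol at B3LYP-D3(BJ)/def2-SVP: it moves by -0.4 kcal/mol.

In its class, 241 steps computed alike, the same change comes to +0.3 kcal/mol in the median and to between -0.4 kcal/mol and +0.7 kcal/mol in eight of ten: this step lies at the lower edge of that span.

A small median move, +0.3 kcal/mol: what counts on a next step of this class computed alike is the allowance, 0.7 kcal/mol around the barrier at B3LYP/def2-SVP with the median added: it held in eight of ten or more of these steps.

On this step itself 53.9 kcal/mol with the median added gives 54.2 kcal/mol, 0.7 kcal/mol from the 53.5 kcal/mol at B3LYP-D3(BJ)/def2-SVP: within that allowance; without the median added the miss is 0.4 kcal/mol; this step is one of the 241 steps counted.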